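`C[N+:6]([C-:3](c1ccco1)[CH:5]=[CH2:2])=[CH2:4]>>C[N:6]1[C:3](c2ccco2)=[CH:5][CH2:2][CH2:4]1`

`C[Si](C)(C)[C-:3]([CH:5]=[CH2:2])[N+:6](C)=[CH2:4]>>C[Si](C)(C)[C:3]1=[CH:5][CH2:2][CH2:4][N:6]1C`

The two reactions drawn here belong to one class: read from left to right, each is a 1,5-electrocyclisation of a C-vinyl azomethine ylide.

One change separates the two structures: the group on C3. In the 2-furyl member it is a furan ring, attached through the carbon next to its oxygen; in the trimethylsilyl member it is a silicon atom carrying three methyl groups, attached to C3 through that silicon. Everything else in the drawings is identical, so the rest of these notes covers both.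

Each reactant is an open chain of five heavy atoms: C4, N6, C3, C5, C2. N6 holds a methyl group and the formal plus charge, and it is double-bonded to the methylene end, C4. C3 holds the formal minus charge and carries the vinyl unit made of C5 and C2.

One new bond forms: C4-C2, between the two ends of the chain. No bond breaks as drawn. N6-C4 drops to a single bond, C5-C2 drops to a single bond, and C3-C5 rises to a double bond.

Position of the varied group: directly on C3, the middle atom of the chain. C3 is neither end of C4-C2, but it is one end of C3-C5.

Each product is a neutral five-membered ring with one nitrogen and one carbon-carbon double bond. N6 is the ring nitrogen and keeps its methyl group; the varied group stays on C3, now a ring carbon.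

The two barriers have the same kind of zero: the reactant at its lowest located minimum; no structure is optimised anew for either level: the geometries are those of B3LYP-D3(BJ)/def2-SVP; the numbers compared are electronic energies in the gas phase; no lower barrier is named where the two lie within 1.0 kcal/mol.

At B3LYP-D3(BJ)/def2-SVP the barrier is 11.8 kcal/mol for the 2-furyl member and 9.2 kcal/mol for the trimethylsilyl member: the trimethylsilyl member has the lower barrier, by 2.6 kcal/mol.

For the 2-furyl member the barrier at B3LYP-D3(BJ)/def2-TZVP is 12.1 kcal/mol, for the trimethylsilyl member it is 9.6 kcal/mol, a gap of 2.5 kcal/mol with the trimethylsilyl member as the lower.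

Set against B3LYP-D3(BJ)/def2-SVP, B3LYP-D3(BJ)/def2-TZVP moves the 2-furyl member's barrier by +0.3 kcal/mol and the trimethylsilyl member's by +0.4 kcal/mol; the gap between the two, counted as the trimethylsilyl member's barrier less the 2-furyl member's, changes from -2.6 kcal/mol to -2.5 kcal/mol, by 0.1 kcal/mol.

Taking the counted pairs of the class together, 123 pairs of 79 reactions, 0.7 kcal/mol is the median size of a barrier's move and 0.2 kcal/mol that of a gap's; eight of ten gaps move by 0.4 kcal/mol or less; among the 61 pairs with a called gap at B3LYP-D3(BJ)/def2-SVP the order is the same at B3LYP-D3(BJ)/def2-TZVP for 55, the other way round for none and too close to call for 6; this pair is among those counted.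

With a further pair of the class in view, take the gap at B3LYP-D3(BJ)/def2-SVP as the estimate of the gap at B3LYP-D3(BJ)/def2-TZVP, usually to within 0.4 kcal/mol; a single barrier is another matter: its median move, 0.7 kcal/mol, is at least twice the gap's, 0.2 kcal/mol; these numbers leave aside how near either level comes to the truth.

With 0.1 kcal/mol, the move of this pair's gap lies within the allowance of 0.4 kcal/mol; the pair's order holds: the trimethylsilyl member has the lower barrier at B3LYP-D3(BJ)/def2-SVP and at B3LYP-D3(BJ)/def2-TZVP.

How often such an estimate holds was counted on some computed cases of the class; for further cases it may hold less often.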